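`COC(OC)[C:7]1=[CH:3][C:6](=O)[C@H:9]1F`

A dimethoxymethyl group sits on C7 and a fluorine on C9, next to the ketone carbon C6, in the reaction as drawn: `COC(OC)[C:7]1=[CH:3][C:6](=O)[C@H:9]1F>>COC(OC)/[C:7]([CH:3]=[C:6]=O)=[CH:9]/F`. The step drawn here, read from left to right, is an electrocyclic ring opening of a cyclobutenone to a vinylketene. The reactant is a four-membered ring of C7, C3, C6 and C9, with a double bond between C7 and C3 and the ketone oxygen on C6. C3 and C9 each carry one hydrogen, and C9 is a stereocentre, drawn with a defined configuration. The one bond that breaks is C6-C9, the single bond between the ketone carbon and the carbon bearing fluorine. C6-C3 rises to a double bond, and C6, still doubly bonded to its oxygen, becomes the central carbon of the ketene. C7-C9 rises to a double bond, and C3-C7 drops to a single bond. The product is an open chain with no ring, and C9 is now an alkene carbon, its double bond drawn with defined geometry. The structures are the gas-phase ones throughout, and a solvent model is laid on them in single-point calculations; a barrier is counted from the reactant at its lowest located minimum; all barriers rest on electronic energies from B3LYP-D3(BJ)/def2-SVP. For this step the calculation gives a barrier of 33.2 kcal/mol in the gas phase and of 34.1 kcal/mol in a conductor-like polarizable continuum model of toluene, and the shift is +0.9 kcal/mol. With 919 steps of this class counted, the shift of the barrier has +0.8 kcal/mol as its median and +0.3 kcal/mol to +1.1 kcal/mol as the span of eight in ten; this step, itself counted, lies within that span. With a further step of the class in view, to get the barrier in the conductor-like model of toluene, add 0.8 kcal/mol to the one in the gas phase; the margin that goes with the estimate is 0.5 kcal/mol, the span's greatest distance from the median; the margin speaks of the shift alone and leaves open whether the continuum model is right; more than half of the median shift is margin here (0.5 kcal/mol of 0.8 kcal/mol): the direction carries to a further step, the size much less so. For the step at hand, 33.2 kcal/mol plus 0.8 kcal/mol gives 34.0 kcal/mol, while the conductor-like model of toluene gives 34.1 kcal/mol, and that leaves 0.1 kcal/mol, inside the margin; without the 0.8 kcal/mol of the rule the gap is 0.9 kcal/mol.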